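`N#C[C@@H:7]1[C:8](=O)[CH:6]=[C:2]1c1ccco1`

A cyano group and one hydrogen sit on C7, a carbonyl oxygen sits on C8, one hydrogen sits on C6, and a furan ring, joined through the carbon next to its oxygen, sits on C2; the reaction as drawn is `N#C[C@@H:7]1[C:8](=O)[CH:6]=[C:2]1c1ccco1>>N#C/[CH:7]=[C:2](\c1ccco1)[CH:6]=[C:8]=O`. As drawn, from left to right, this step is an electrocyclic ring opening of a cyclobutenone to a vinylketene. The reactant `N#C[C@@H:7]1[C:8](=O)[CH:6]=[C:2]1c1ccco1` has a four-membered carbon ring, whose bonds are C8-C7, C8-C6, C6-C2 and C2-C7. C8 is the ketone carbon, bonded to C7 and C6 in the ring, and its carbon-oxygen double bond stands outside the bonds that change. C6 and C2 share the one carbon-carbon double bond of the ring, so C8 has an alkene carbon on one side and the saturated carbon C7 on the other. C7 is drawn as a stereocentre, with four different neighbours: the cyano carbon, hydrogen, C8 and C2. The furan ring and the cyano group sit on adjacent ring carbons, C2 and C7. One bond is lost: C8-C7 breaks, which separates the ketone carbon from the carbon bearing the cyano group and opens the ring. The other three changes lie within the same four carbons: C8-C6 rises to a double bond, C2-C7 rises to a double bond, and C6-C2 drops to a single bond. In the open-chain product `N#C/[CH:7]=[C:2](/[CH:6]=[C:8]=O)c1ccco1`, C8 is the carbon of a ketene unit, doubly bonded to both oxygen and C6, and C7 is an alkene carbon bearing the cyano group and one hydrogen, with no stereocentre left; C6 keeps its hydrogen and C2 its furan ring. B3LYP-D3(BJ)/def2-SVP, gas phase, for energies, geometries and harmonic frequencies alike; in this class one molecule passes through the saddle point, and both barriers count from the minimum at the reactant end of the path. Zero-point energy is what a molecule's vibrations keep at absolute zero; a barrier takes in its change from starting point to saddle point. The barrier goes from 16.6 kcal/mol in electronic energy to 15.1 kcal/mol with zero-point energy: by -1.5 kcal/mol. In the 96 reactions counted for this class the median correction is -1.6 kcal/mol, four in five from -1.8 kcal/mol to -1.4 kcal/mol. Taking 1.6 kcal/mol off the electronic barrier of each of these reactions gave the one with zero-point energy to within 0.2 kcal/mol in at least four cases in five: the margin to keep. Here: 16.6 kcal/mol less 1.6 kcal/mol leaves 15.0 kcal/mol, against 15.1 kcal/mol computed: 0.1 kcal/mol apart, inside the margin.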